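`CC[C:9]#[N+:1][CH2-:5].C[C:4](C)=[CH:8]C(F)(F)F>>CC[C:9]1=[N:1][CH2:5][C:4](C)(C)[C@H:8]1C(F)(F)F`

`CC[C:9]#[N+:1][CH2-:5].C[C:4](C)=[CH:8]C(=O)C(F)(F)F>>CC[C:9]1=[N:1][CH2:5][C:4](C)(C)[C@@H:8]1C(=O)C(F)(F)F`

The two reactions shown share their class: either one, taken from left to right as drawn, is a 1,3-dipolar cycloaddition of a nitrile ylide to an alkene.

The single change between the two structures lies on C8: the trifluoromethyl member bears a trifluoromethyl group there, the trifluoroacetyl member a trifluoroacetyl group. On the left-hand side of each reaction stand two separate molecules. One is the nitrile ylide, common to both members: an ethyl group on C9, a triple bond from C9 to the positively charged N1, and N1 bonded to C5, a methylene end with a formal negative charge. The other is an alkene whose double bond joins C4, which carries two methyl groups, to C8, which carries one hydrogen and the varied group. On the right-hand side stands one neutral molecule with a five-membered ring of C9, N1, C5, C4 and C8. Two bonds form, in both members alike: C9-C8 and C5-C4. No bond breaks as drawn. C8-C4 drops to a single bond, the carbon-nitrogen triple bond of the ylide appears as a double bond in the ring, and the two formal charges are gone. The varied group stands directly on C8, an atom with a new bond, on both sides: as a substituent of the alkene on the left, and as a substituent of the ring on the right, next to C9 and C4. In the trifluoromethyl member, the carbon bonded to C8 bears the three fluorine atoms. In the trifluoroacetyl member, the carbon bonded to C8 is a carbonyl carbon, and the three fluorine atoms lie one carbon further off.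

The same structures, those optimised in the gas phase, are used in both media; one definition serves both members: right-hand side less left-hand side, taken between the separate, relaxed molecules of the two sides; the level B3LYP-D3(BJ)/def2-SVP and electronic energy are common to the four reaction energies; reaction energies are ranked with their signs, the more negative being the lower, and not ranked at 1.0 kcal/mol or less apart. The reaction energies in the gas phase are -71.8 kcal/mol (the trifluoromethyl member) and -65.3 kcal/mol (the trifluoroacetyl member); the trifluoromethyl member's reaction energy is the lower of the two, by 6.5 kcal/mol. For the reaction energy in a conductor-like polarizable continuum model of toluene the calculation returns -71.1 kcal/mol for the trifluoromethyl member and -64.5 kcal/mol for the trifluoroacetyl member; the two differ by 6.6 kcal/mol, with the trifluoromethyl member the lower. On paper, the trifluoroacetyl member's reaction forwards and the trifluoromethyl member's backwards add up to an exchange, whose energy is the trifluoroacetyl member's reaction energy less the trifluoromethyl member's. The shifts from the gas phase to the conductor-like model of toluene are +0.7 kcal/mol (the trifluoromethyl member) and +0.8 kcal/mol (the trifluoroacetyl member); the difference between the two changes by 0.1 kcal/mol, from +6.5 kcal/mol to +6.6 kcal/mol. From 315 reactions of this class 328 pairs were formed and counted: 0.2 kcal/mol is the median size of a difference's change, 0.3 kcal/mol that of a reaction energy's shift; in eight pairs out of ten the change is 0.3 kcal/mol or less; for the 225 pairs that can be ranked in the gas phase, the ranking in the conductor-like model of toluene is the same in 220, reversed in none and too close to call in 5; this pair was itself counted for the class. Looking ahead to the next pair of this class, take the difference in the conductor-like model of toluene to be its value in the gas phase: within 0.3 kcal/mol of that value eight times out of ten; in 220 of the 225 ranked pairs the lower member stays the same; for a single reaction energy the median shift is 0.3 kcal/mol: above a difference's 0.2 kcal/mol, yet under twice that; the accuracy of the continuum model is not what these counts test. For this pair the rule is off by 0.1 kcal/mol, a miss within the 0.3 kcal/mol that covers eight pairs in ten; the ranking is the same both times: the trifluoromethyl member lies lower in the gas phase and in the conductor-like model of toluene.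

How often such an estimate holds was counted on some computed cases of the class; for further cases it may hold less often.

With the geometries unchanged, a better level, ωB97M-V/def2-TZVP, gives gas-phase reaction energies of -77.4 kcal/mol for the trifluoromethyl member and -72.8 kcal/mol for the trifluoroacetyl member.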